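`FC(F)(F)[CH2:2]/[C:9](c1ccccc1)=[CH:6]\[CH:4]=[CH:5]/[CH:3]=[CH2:8]`

H2-C8 has to be made and H2-C2 has to be broken, and the remaining changes are bond orders along one carbon chain: `FC(F)(F)[CH2:2]/[C:9](c1ccccc1)=[CH:6]\[CH:4]=[CH:5]/[CH:3]=[CH2:8]>>FC(F)(F)/[CH:2]=[C:9](c1ccccc1)/[CH:6]=[CH:4]\[CH:5]=[CH:3]/[CH3:8]`. The step drawn here, read from left to right, is a [1,7]-sigmatropic hydrogen shift.

Reactant first, for my own later reference. It is an open chain of seven carbons, C2, C9, C6, C4, C5, C3, C8, with a phenyl group on C9. The double bonds are C9-C6, C4-C5 and C3-C8, and C6-C4 and C5-C3 are the single bonds between them, so this is a triene. C2 is the saturated carbon at one end: it bears the trifluoromethyl group, H2 and a second hydrogen, and it is joined to C9. C8 is the methylene end at the other terminus, with two hydrogens. C6, C4, C5 and C3 bear one hydrogen each. Note the drawn geometry: C2 and C4 are cis across C9-C6, and C6 and C3 are cis across C4-C5. The phenyl group has none of its bonds on the list of changes.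

Now the carbon chain, walked from C2. C2-C9 rises to a double bond. C9-C6 drops to a single bond. C6-C4 rises to a double bond. C4-C5 drops to a single bond. C5-C3 rises to a double bond. C3-C8 drops to a single bond.

New in the product: the triene now runs through C2-C9, C6-C4 and C5-C3, C8 is a methyl carbon holding the former H2, and C2 is a vinylic carbon with one hydrogen and the trifluoromethyl group. As drawn, that group is trans to C6 across C2-C9, and C4 and C8 are cis across C5-C3.

Both barriers are electronic energies in the gas phase, counted from the reactant at its lowest located minimum, on geometries from B3LYP-D3(BJ)/def2-SVP. This step's barrier reads 30.9 kcal/mol at M06-2X/def2-TZVP and 31.4 kcal/mol at ωB97M-V/def2-TZVP, a move by +0.5 kcal/mol. The class's own record, 151 steps computed alike: a median move of +1.4 kcal/mol, eight of ten from +1.0 kcal/mol to +1.9 kcal/mol: this step lies under the lower end of that span. A next step of this class computed alike: its barrier at M06-2X/def2-TZVP plus the class's median, give or take 0.5 kcal/mol, is what to expect at ωB97M-V/def2-TZVP: it held in eight of ten or more of these steps. For this step the sum did not come within the allowance: 32.3 kcal/mol, 0.9 kcal/mol from its barrier at ωB97M-V/def2-TZVP.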